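Which bonds change in this step? Start from the drawing. `[Rh+:6]<-1<-2<-3<-4(<-[c]5(C)[c]4(C)[c-]1(C)[c]2([c]53C)C)([O:3]C(C)=[O:4])[N:2](C(=O)c1[cH:1]cc(-c2ccncc2)o1)OC>>[Rh+:6]<-1<-2<-3<-45([N:2](OC)C(=O)c6oc(c[c:1]65)-c5ccncc5)(<-[O:3]=C(C)[OH:4])<-[c-]5([c]4([c]1(C)[c]2([c]35C)C)C)C` As drawn, Rh6-C1 and H1-O4 form, and C1-H1 breaks. As drawn, the step is a metalation of an aromatic carbon by rhodium, with the proton passed to a bound carboxylate. What sits on the metal? The ligands on Rh6 at the start include pentamethylcyclopentadienyl and acetate, joined by the amide nitrogen N2, which carries a methoxy group. The charges drawn on the metal and on its ring cancel, and the complex is neutral. The origin of energies and structures is a neural network potential named OrbMol v2. Now look at the furan, where C1 stands beside the carbon bearing the amide carbonyl and a pyridyl group sits at the far side of the ring. At the start C1 is within reach of Rh6, a contact that is not drawn. You can also see O4, the second acetate oxygen, hanging free on the same carbon as O3. At the end the metal, N2, the amide carbon and two furan carbons form a five-membered ring, and the new acetic acid stays on rhodium through O3. This is a single step of the cycle, from a complex taken as already formed. Opening the carboxylate chelate comes before this step and is not in the barrier.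

The forecaster saw the structures, the kind of step and a remark on the starting form, and no number. It read a concerted hydrogen transfer through a six-membered arrangement, with O4 pointing toward H1, and it took the saddle point to be early to central and well organised. The start looked pre-arranged, with the acetate already held by O3 alone and the furan brought to the metal, so most of that cost seemed paid and the barrier looked moderate. Against this it weighed the strain of closing a metal ring onto the furan, which widens the exterior angles, and the electron-poor carbonyl-bearing position, while the acidic carbon-hydrogen bond and the electron-rich methylated ring helped the metal engage C1; the remote pyridyl group it set aside. For the end it reasoned that Rh6-C1 is strong, yet acetic acid held through its carbonyl oxygen is a weak donor and the fused ring is strained, which pointed to a slightly uphill step. At the transition state it pictured Rh6-C1 as almost formed and C1-H1 clearly stretched, with the hydrogen about midway between C1 and O4.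

OrbMol v2 imitates ωB97M-V/def2-TZVPD, and a small network taught at this level on similar steps corrected the electronic energies. How much does the step cost you? Barriers count from the first minimum, as gas-phase electronic energy. The computation yields a barrier of 15.5 kcal/mol. A single starting conformer lies behind the barrier. For the barrier the forecast came to 15.0 kcal/mol, 0.5 kcal/mol too low. And where does the step finish? The step ends 3.0 kcal/mol above its start. On the end minus the start the forecaster said 2.0 kcal/mol, which is 1.0 kcal/mol too low. The electronic energies contain no zero-point energy, while a hydrogen moves in this step. How far has each bond travelled at the transition state? Rh6-C1 comes to 2.18 Å in the transition structure, against 2.50 Å in the first minimum and 2.04 Å in the second minimum. For Rh6-C1 at the saddle point the forecast was 2.22 Å, 0.04 Å too long. C1-H1 is 1.08 Å in the first minimum and 1.34 Å at the saddle. The guess of 1.33 Å for C1-H1 in the transition state proved 0.01 Å too short. At the saddle point H1-O4 is 1.30 Å, in the second minimum 0.99 Å. At the transition state the angle C1-H1-O4 comes to 170°. At the transition state Rh6-O3 measures 2.12 Å; it is 2.07 Å in the first minimum and 2.19 Å in the second minimum. The angle N2-Rh6-C1 is 80° in the transition structure and 78° in the second minimum.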